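How far apart do the two barriers of this step lie, and what margin do I keep on a further step of the same sort?

The ring of atoms in which the bonds change is read from this reaction: `C#[C:2][CH:4](C)[OH:5].N=[C:8]=[NH:1]>>C[CH:4]=[O:5].[H]/N=[C:8](\[C:2]#C)[NH2:1]`. The class of this step gathers steps that start from two molecules, drawn from a public data set and recomputed at one level, in each of which, as here, a carbon-carbon bond forms, a hydrogen-nitrogen bond forms, a carbon-carbon bond breaks, a hydrogen-oxygen bond breaks, a carbon-oxygen single bond becomes a double bond and a carbon-nitrogen double bond becomes a single bond. For the class it counts which bonds change and which of them share an atom, nothing else in the molecules; no member has more than 10 non-hydrogen atoms.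

One reactant is an alcohol. Its C4 carries a methyl group, a hydrogen, the oxygen O5 with its hydrogen H5, and C2, the inner carbon of a terminal alkyne. The other reactant is carbodiimide: its central carbon C8 is doubly bonded to two nitrogens, N1 and a second, unlabelled one, and each nitrogen bears one hydrogen. At the saddle point the reacting atoms form a ring of six: C2, C4, O5, H5, N1 and C8. In this ring C4-C2 breaks and C8-C2 forms, which puts the alkyne unit on C8. O5-H5 breaks and N1-H5 forms, which puts H5 on N1. C4-O5 rises to a double bond, and C8-N1 drops to a single bond. The step gives two molecules. One is acetaldehyde, its new feature the carbonyl group of C4 and O5. In the other, C8 newly bears the ethynyl group, and N1 is now an amino nitrogen with two hydrogens.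

The two barriers are taken from the separated molecules; one level serves throughout, B3LYP-D3(BJ)/def2-SVP, for geometries and harmonic frequencies too; free energies are for ideal gases at 1 atm each, 298.15 K; in this class two molecules meet at the saddle point. Zero-point energy, thermal enthalpy and entropy all change on the way up; the first two changes, and minus the temperature times the third, make the electronic barrier a free energy of activation. This step's barrier goes from 37.2 kcal/mol in electronic energy to 48.4 kcal/mol in free energy: by +11.2 kcal/mol. Two molecules become one unit at the saddle point, so free motion turns into vibration: the entropy term alone comes to +12.8 kcal/mol. Over 129 counted steps of the class: a median correction of +11.1 kcal/mol, +9.9 kcal/mol to +12.4 kcal/mol for four in five; this step's correction lies inside that range. A margin of 1.3 kcal/mol around the electronic barrier plus 11.1 kcal/mol took in at least four in five of these steps: keep it for a further step. Tried on this step: 37.2 kcal/mol and 11.1 kcal/mol add up to 48.3 kcal/mol; the calculation gives 48.4 kcal/mol: 0.1 kcal/mol off, inside the margin. This step's electronic barrier is better taken from ωB97M-V/def2-TZVP, which on the same geometries gives 49.4 kcal/mol.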